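`C[C:3]1=[CH:1]CC[CH:8]=[CH:5]1.CNC(=O)[CH:7]=[CH2:2]`

We begin with the ring of six reacting atoms at the saddle point, C1, C3, C5, C8, C2 and C7, and with the step built around them: `C[C:3]1=[CH:1]CC[CH:8]=[CH:5]1.CNC(=O)[CH:7]=[CH2:2]>>CNC(=O)[C@@H:7]1[C@@H:1]2CC[C@@H:8]([CH:5]=[C:3]2C)[CH2:2]1`. The step drawn here, read from left to right, is a Diels-Alder reaction.

Let us read the left side of the board slowly. The ring of `C[C:3]1=[CH:1]CC[CH:8]=[CH:5]1` carries a methyl group on C3 and has its double bonds at C1-C3 and C5-C8, with the single bond C3-C5 between them. In `[CH2:2]=[CH:7]C(=O)NC` the double bond is C7-C2, and C7 bears the methylcarbamoyl group.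

Now we walk across to the right side, `CNC(=O)[C@H:7]1[CH2:2][C@@H:8]2[CH:5]=[C:3](C)[C@H:1]1CC2`. C1-C7 forms and C8-C2 forms, which makes two new bonds. C3-C5 rises to a double bond. C1-C3 drops to a single bond, C5-C8 drops to a single bond, and C7-C2 drops to a single bond. The saddle point between the two sides is exo, with the amide carbonyl group s-cis to the C7-C2 double bond.

That saddle point and the minima on both sides were optimised at B3LYP-D3(BJ)/def2-SVP. Every other level on our list, B3LYP/def2-SVP and then M06-2X/6-31G(d), is a single point on those geometries. So we have three questions to put on the board. How high is the barrier at each level? What is the reaction energy at each? And how far does each single-point barrier lie from the barrier at the geometry's own level?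

Before we write any energy down, here the level is B3LYP-D3(BJ)/def2-SVP in the gas phase, energies are told in electronic energy and a barrier is measured from the separated molecules, save where something else is named.

We open the column of barriers with a barrier of 11.5 kcal/mol at B3LYP-D3(BJ)/def2-SVP in the gas phase, in electronic energy, above the separated molecules. Under it we write a barrier of 23.2 kcal/mol at B3LYP/def2-SVP//B3LYP-D3(BJ)/def2-SVP in the gas phase, in electronic energy, above the separated molecules. The third line of the column holds a barrier of 14.5 kcal/mol at M06-2X/6-31G(d)//B3LYP-D3(BJ)/def2-SVP in the gas phase, in electronic energy, above the separated molecules.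

Now we start a fresh column for the two ends of the path, with the levels in the same order. It opens with a reaction energy of -38.6 kcal/mol at B3LYP-D3(BJ)/def2-SVP in the gas phase, in electronic energy, between the separate, relaxed molecules of the two sides. The next line carries a reaction energy of -28.6 kcal/mol at B3LYP/def2-SVP//B3LYP-D3(BJ)/def2-SVP in the gas phase, in electronic energy, between the separate, relaxed molecules of the two sides. The column closes with a reaction energy of -43.5 kcal/mol at M06-2X/6-31G(d)//B3LYP-D3(BJ)/def2-SVP in the gas phase, in electronic energy, between the separate, relaxed molecules of the two sides.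

Let us go back to the barriers and take the differences, one level at a time. For the level without the suffix in its name, with B3LYP-D3(BJ)/def2-SVP as the reference, B3LYP/def2-SVP//B3LYP-D3(BJ)/def2-SVP gives a barrier, counted from the separated molecules, that is 11.7 kcal/mol higher, in electronic energy in the gas phase. We end with the last level on our list, where with B3LYP-D3(BJ)/def2-SVP as the reference, M06-2X/6-31G(d)//B3LYP-D3(BJ)/def2-SVP gives a barrier, counted from the separated molecules, that is 3.0 kcal/mol higher, in electronic energy in the gas phase.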